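Study notes, one step to keep straight: `CCC(C)[OH:3].O=[NH:6]>>CCC(C)[O:3][N:6]=O.[H][H]`.

The forecaster pictured a four-center exchange between two closed-shell molecules as soon as it saw the structures. Reading the drawing myself: O3 bears H3 and sits on a carbon that carries a methyl and an ethyl group. N6 bears H6 and stays double-bonded to its terminal oxygen on both sides of the arrow. Two bonds break, O3-H3 and N6-H6. Two bonds form, O3-N6 and H3-H6. H6 and H3 leave as dihydrogen, and the alkyl part simply stays on O3. Partner A is `[NH:6]=O`, which bears H6 and N6, and partner B is `CCC(C)[OH:3]`, which bears O3 and H3.

The forecaster pictured O3, H3, H6 and N6 as a quadrilateral at the transition state. It reasoned that the two hydrogens would have to reach bonding distance while both were still partly held by their heavy atoms. The forecaster reasoned that orbital overlap in a four-membered array would be poor, and that the barrier would pay for it. The forecaster thought that a weak N6-H6 bond would trim that cost somewhat. The forecaster judged the effect of the alkyl groups on the barrier to be small. For the geometry, H3-H6 was expected to be well on the way to bonding at the transition state. The forecaster expected O3-N6 to be still long and only partly formed, since the heavy-atom bond should form behind the hydrogen motion. The forecaster concluded that the transition state would be central, since the two sides should lie close in energy and the hydrogens should be partway transferred.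

Now the calculation. What follows is electronic energy at M06-2X/def2-TZVP on geometries from B3LYP-D3(BJ)/def2-SVP in the gas phase wherever nothing else is named, with each barrier counted from the separated molecules. Along the path the bonds change in one stage.

How long are the four changing bonds? The optimised reactants give the baseline for the two that break: N6-H6 measuring 1.06 Å at the reactant end of the path, with O3-H3 measuring 0.97 Å. Moving to the saddle region, those same two bonds show N6-H6 measuring 1.80 Å at the transition state and O3-H3 measuring 1.35 Å.

Next, the contact between the two hydrogens. The computed structure has H3-H6 measuring 0.94 Å. The forecast of 1.08 Å for H3-H6 is 0.14 Å longer than the calculated value. The path ends with H3-H6 measuring 0.76 Å at the product end of the path.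

The link between the heavy atoms comes next. The calculation has O3-N6 measuring 2.02 Å at the transition state. The forecast of 1.85 Å for O3-N6 is 0.17 Å shorter than the calculated value. The path closes with O3-N6 measuring 1.39 Å at the product end of the path.

Where do the frontier orbitals lie? Partner A brings the HOMO of partner A at -6.6 eV at B3LYP-D3(BJ)/def2-SVP and the LUMO of partner A at -2.8 eV at B3LYP-D3(BJ)/def2-SVP. Partner B brings the HOMO of partner B at -7.3 eV at B3LYP-D3(BJ)/def2-SVP and the LUMO of partner B at 1.2 eV at B3LYP-D3(BJ)/def2-SVP. The gap from the HOMO of partner A to the LUMO of partner B at B3LYP-D3(BJ)/def2-SVP, 7.8 eV, is larger than the gap from the HOMO of partner B to the LUMO of partner A at B3LYP-D3(BJ)/def2-SVP, 4.5 eV.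

What does it cost to bend both molecules into their transition-state shapes? The electronic distortion energy of partner B at B3LYP-D3(BJ)/def2-SVP in the gas phase, 40.9 kcal/mol, is larger than that of partner A, 37.7 kcal/mol. Set against that cost stands an electronic interaction energy of -33.0 kcal/mol between the two distorted partners at the transition state at B3LYP-D3(BJ)/def2-SVP in the gas phase. The 37.7 kcal/mol of electronic energy to distort partner A, the 40.9 kcal/mol of electronic energy to distort partner B and the electronic interaction energy of -33.0 kcal/mol between them add up to the barrier of 45.6 kcal/mol in electronic energy above the separated molecules at B3LYP-D3(BJ)/def2-SVP in the gas phase.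

Now the energies that matter for the step as a whole. For the overall change the calculation has a 10.5 kcal/mol reaction energy in electronic energy between the separate, relaxed molecules of the two sides at M06-2X/def2-TZVP//B3LYP-D3(BJ)/def2-SVP in the gas phase. At this level the step is more uphill than the forecaster expected when it put the two sides close in energy. How high is the climb? Computed, it comes to a 64.4 kcal/mol barrier in electronic energy above the separated molecules at M06-2X/def2-TZVP//B3LYP-D3(BJ)/def2-SVP in the gas phase. The blind forecast of 44.0 kcal/mol for the barrier in electronic energy above the separated molecules at M06-2X/def2-TZVP//B3LYP-D3(BJ)/def2-SVP in the gas phase lies 20.4 kcal/mol under the calculated value.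

Last question: how far has each bond come? Bond orders are Wiberg bond orders in the IAO basis, at B3LYP-D3(BJ)/def2-SVP. The two forming bonds carry H3-H6 with a bond order of 0.51 at the transition state and O3-N6 with a bond order of 0.46. The two breaking bonds are left with N6-H6 with a bond order of 0.26 and O3-H3 with a bond order of 0.32. On the forming side, H3-H6 has covered 52% of the way to its product bond order, and O3-N6 has covered 40% of the way to its product bond order. On the breaking side, N6-H6 has covered 70% of the way to its product bond order, and O3-H3 has covered 64% of the way to its product bond order. Two pairs can be ranked in the calculation. N6-H6 is further along than O3-N6 at the transition state. Likewise, at the transition state, O3-N6 is less advanced than O3-H3. The four forming and breaking bonds have made 56% of their change in bond order on average at the transition state. The blind forecast that the transition state would be central holds: this is a central transition state.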